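Which bonds have to be made and broken in `C[c:6]1[cH:5][cH:4]c(=O)o[cH:8]1.CC(C)(C)[C:9]#[CH:3]>>CC(C)(C)[C:9]1=[CH:3][C@@H:4]2C(=O)O[C@H:8]1[C:6](C)=[CH:5]2`? Two have to be made. C4-C3 closes between the ring carbon next to the carbonyl carbon and the terminal alkyne carbon, and C8-C9 closes between the ring carbon bonded to the ring oxygen and the inner alkyne carbon. Every other change among the labelled atoms is a change of bond order, and all of these atoms stay joined to their neighbours.

The step drawn here, read from left to right, is a Diels-Alder reaction of a 2-pyrone with an alkyne.

What are the two molecules? The pyrone is a ring of six atoms, five carbons and one oxygen, with a carbonyl group on one ring carbon and a methyl group on another. The alkyne is terminal: a hydrogen stands at one end of its triple bond and a tert-butyl group at the other. Neither molecule carries a formal charge.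

What stands at the reacting atoms? C4 bears a hydrogen and is bonded to the carbonyl carbon of the ring. C8 bears a hydrogen and is bonded to the ring oxygen. The methyl group is not on either of these atoms: it sits on C6, the neighbour of C8, while C5, between C4 and C6, bears a hydrogen. On the alkyne, C3 bears the hydrogen and C9 bears the tert-butyl group.

What becomes of the remaining bonds? Drawn with alternating bonds, the pyrone has double bonds at C4-C5 and C6-C8 and a single bond at C5-C6. C4-C5 drops to a single bond, C6-C8 drops to a single bond, and C5-C6 rises to a double bond. The triple bond C3-C9 drops to a double bond.

What does the product look like? The product `C[C:6]1=[CH:5][C@@H:4]2[CH:3]=[C:9](C(C)(C)C)[C@H:8]1OC2=O` is a bridged lactone. C4 and C8 are its bridgeheads, each now with four single bonds, one of them to hydrogen. Three bridges of two atoms each join them: C3 and C9, with the tert-butyl group on C9; C5 and C6, with the methyl group on C6; and the carbonyl carbon with the oxygen, which make up the ester group.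

Energies are electronic, at B3LYP-D3(BJ)/def2-SVP in the gas phase, counted from the complex of the two partners; how far a bond has come means the share made of its change in Wiberg bond order between the path's two ends. The step has a barrier of 24.8 kcal/mol and a reaction energy of -33.9 kcal/mol. The saddle point in numbers: C4-C3 2.23 Å (bond order 0.33) and C8-C9 2.27 Å (bond order 0.32).

There the two forming bonds have come 33% of their way on the mean; in its class, 157 steps computed alike, the median is 33% and eight of ten lie between 31% and 35%: this step lies inside that span. Cut in two at their median reaction energy, -31.9 kcal/mol, these steps part so: the more downhill half has its saddle points at a median of 32%, the other half at 34%: in this class the bonds have come less far at the saddle points of the more downhill steps; this step is of the more downhill half. The 154 classes computed alike, cut in three by their median reaction energies: in the most downhill third (-108.0 kcal/mol to -35.0 kcal/mol) the classes' saddle points lie at a median of 26%, in the middle third at 39%, in the third at the uphill end (-10.0 kcal/mol to +38.3 kcal/mol) at 51%; this step's class, at -31.9 kcal/mol, is of the middle third; for related steps textbooks know this direction, the more downhill the earlier the saddle point, as the Hammond postulate. In this step's class the bonds have come within 2 points of the class's median in eight of ten or more of the steps: so much to allow for on a next step of the class; less far the more downhill that next step is.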